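What can be read off the drawn structures alone? The methyl member starts from `C[c:3]1o[n:5][c:4](N)[c:8]1C` and the hydroxy member from `C[c:8]1[c:4](N)[n:5]o[c:3]1O`. Both are five-membered rings in which C3 carries the ring oxygen, C4 carries an amino group and C8 carries a methyl group. In each member the new bond C3-N5 forms, and a three-membered ring of C3, N5 and the ring oxygen appears, as in `C[C:8]1=[C:4](N)[N:5]2O[C@:3]12C` and `C[C:8]1=[C:4](N)[N:5]2O[C:3]12O`. The one group that differs sits on C3 itself, an atom that receives a new bond.

What would that group do to the barrier? The forecaster reasoned that C3 has to turn from a planar ring carbon into a tetrahedral centre bound to several heteroatoms. It reasoned that a hydroxy oxygen would stabilise such a centre by lone-pair donation into the neighbouring bonds, and that this help would already be partly present at the transition state. The methyl group was expected to offer nothing of the kind. The forecaster argued that the cost of giving up the ring system and building the small ring would be common to both members, so the difference should stay limited.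

Which convention do the energies use? For all that comes now, the level is ωB97M-V/def2-TZVP//B3LYP-D3(BJ)/def2-SVP in the gas phase and the energies are given in electronic energy, unless something else is named; a barrier is counted from the minimum at the reactant end of the path. On the two barriers: the blind forecast that the hydroxy member would have the lower barrier holds: the barrier in electronic energy above the minimum at the reactant end of the path at ωB97M-V/def2-TZVP//B3LYP-D3(BJ)/def2-SVP in the gas phase for the hydroxy member, 75.2 kcal/mol, is lower than that for the methyl member, 88.7 kcal/mol. From one member to the other, the calculation gives that the barrier in electronic energy above the minimum at the reactant end of the path at ωB97M-V/def2-TZVP//B3LYP-D3(BJ)/def2-SVP in the gas phase of the hydroxy member lies 13.5 kcal/mol below that of the methyl member. On the size of the gap: the blind forecast of 3.0 kcal/mol for the gap by which the hydroxy member would lie below the other, both barriers taken in electronic energy above the minimum at the reactant end of the path at ωB97M-V/def2-TZVP//B3LYP-D3(BJ)/def2-SVP in the gas phase, came out 10.5 kcal/mol too small.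

How does C3-N5 look at each saddle point? In length, the calculation gives that C3-N5 at the transition state of the methyl member, 1.87 Å, is longer than that bond at the transition state of the hydroxy member, 1.82 Å. A word on terms is needed here: by bond order is meant the Wiberg bond order in the IAO basis, at B3LYP-D3(BJ)/def2-SVP. On that scale, the share of its change in bond order that C3-N5 has made at the transition state of the methyl member, 36%, and that at the transition state of the hydroxy member, 40%, are about the same. As for the place on the path, the transition state of the methyl member is early, while the transition state of the hydroxy member is central.

Where does the step end in each case? The calculation gives that the reaction energy in electronic energy between the minima at the two ends of the path at ωB97M-V/def2-TZVP//B3LYP-D3(BJ)/def2-SVP in the gas phase for the hydroxy member, 61.5 kcal/mol, is lower than that for the methyl member, 65.3 kcal/mol.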